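`C[C@@H:3]1[CH2:1][C:7](CC#N)=[N:5]1>>C/[CH:3]=[N:5]/[C:7](CC#N)=[CH2:1]`

`C[C@@H:3]1[CH2:1][C:7]([N+](=O)[O-])=[N:5]1>>C/[CH:3]=[N:5]/[C:7]([N+](=O)[O-])=[CH2:1]`

The pair shown is made of two reactions of a single class: each time, from left to right as drawn, a four-electron ring opening of a 1-azetine.

The single change between the two reactions is the group on C7: a cyanomethyl group in the cyanomethyl member, a nitro group in the nitro member. On the left-hand side of each reaction stands a four-membered ring of C1, C3, N5 and C7, with a methyl group on C3 and a double bond between C7 and N5. On the right-hand side stands an open chain running from C3 through N5 to C7, with C1 as a terminal methylene on C7. The C1-C3 bond breaks, and the ring is gone with it. C1-C7 rises to a double bond, N5-C3 rises to a double bond, and C7-N5 drops to a single bond. In both members and on both sides, the changed group stands directly on C7, itself an atom whose bonds change.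

What is compared throughout is the electronic reaction energy in the gas phase; structures are not part of the comparison: reactants and products are those optimised at B3LYP-D3(BJ)/def2-SVP for both levels; both reaction energies are defined alike: the difference between the reactant and the product, each at its lowest located minimum, with the left-hand side subtracted; a difference of 1.0 kcal/mol or less is too close to call; above that, the lower reaction energy is the more negative or less positive one. For the reaction energy at B3LYP/def2-SVP the calculation returns -7.3 kcal/mol for the cyanomethyl member and -10.2 kcal/mol for the nitro member; the two differ by 2.9 kcal/mol, with the nitro member the lower. The reaction energies at B3LYP-D3(BJ)/def2-SVP are -7.5 kcal/mol (the cyanomethyl member) and -10.3 kcal/mol (the nitro member); the nitro member's reaction energy is the lower of the two, by 2.8 kcal/mol. The nitro member's reaction energy less the cyanomethyl member's equals the energy of an exchange on paper, in which the nitro member's reaction runs forwards and the cyanomethyl member's backwards. Between B3LYP/def2-SVP and B3LYP-D3(BJ)/def2-SVP the shifts in reaction energy are -0.2 kcal/mol for the cyanomethyl member, -0.1 kcal/mol for the nitro member; with its sign, the difference is -2.9 kcal/mol before and -2.8 kcal/mol after the change, 0.1 kcal/mol apart. For this class the count runs over 399 pairs, which draw on 336 reactions: by size, reaction energies shift by 1.0 kcal/mol in the median and differences change by 0.3 kcal/mol; eight in ten differences change by no more than 0.7 kcal/mol; 312 pairs can be ranked at B3LYP/def2-SVP, and at B3LYP-D3(BJ)/def2-SVP the ranking is unchanged in 297, reversed in 1 and lost, as too close, in 14; this pair was itself counted for the class. If a further pair from the class is to be judged, carry the difference at B3LYP/def2-SVP over unchanged; eight times out of ten the difference at B3LYP-D3(BJ)/def2-SVP lies within 0.7 kcal/mol of that; the lower member stays the lower in 297 of 312 pairs that can be ranked; a difference changes by 0.3 kcal/mol in the median, a reaction energy on its own shifts by 1.0 kcal/mol: at least twice as much; the accuracy of either level is not what these counts test. The rule, applied to this pair, misses by 0.1 kcal/mol, within the 0.7 kcal/mol allowed; and the nitro member keeps the lower reaction energy from B3LYP/def2-SVP to B3LYP-D3(BJ)/def2-SVP.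

How often such an estimate holds was counted on some computed cases of the class; for further cases it may hold less often.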